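`C[C@H]1[C@H]([N+](=O)[O-])[C@@:4]2(C)[N:6]=[N:1][C@@H:3]1[N:7]=[N:9]2>>C[C@H]1[C@H]([N+](=O)[O-])[C:4](C)=[N:6][N:1]=[CH:3]1.[N:7]#[N:9]`

`C[C@@H]1[C@@H](C(F)(F)F)[C@:4]2(C)[N:6]=[N:1][C@H:3]1[N:7]=[N:9]2>>C[C@@H]1[C@@H](C(F)(F)F)[C:4](C)=[N:6][N:1]=[CH:3]1.[N:7]#[N:9]`

The two reactions shown share their class: either one, taken from left to right as drawn, is a retro-Diels-Alder loss of dinitrogen from the bridged adduct of an azine and an alkene or allene.

The nitro member and the trifluoromethyl member share one bridged skeleton. C3 and C4 are the bridgeheads, with a hydrogen on C3 and a methyl group on C4. Three bridges of two atoms each join them: N1 and N6, N7 and N9, and a pair of carbons. The carbon of that pair bonded to C3 bears a methyl group in both members.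

Each left-hand side is this one bicyclic molecule. Each right-hand side is two molecules: dinitrogen, made up of N7 and N9, and a six-membered ring of C3, C4, N1, N6 and the two bridge carbons.

For both reactions, the bonds C4-N9 and N7-C3 are lost. C4-N6 and C3-N1 rise to double bonds, N1-N6 drops to a single bond, and N9-N7 becomes the triple bond of dinitrogen.

The one change of group is a nitro group in the nitro member and a trifluoromethyl group in the trifluoromethyl member. On both sides of the reaction it stands on the carbon bonded to C4, next to an atom whose bonds change.

At neither level is a structure relaxed again: reactants and products stand as optimised at B3LYP-D3(BJ)/def2-SVP; what is compared throughout is the electronic reaction energy in the gas phase; right-hand side less left-hand side, taken between the separate, relaxed molecules of the two sides: that is either member's reaction energy; lower means more negative or less positive, and a lower member is named only where the two differ by more than 1.0 kcal/mol.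

At M06-2X/def2-TZVP the nitro member shows a reaction energy of -40.1 kcal/mol, the trifluoromethyl member one of -37.7 kcal/mol, so that the nitro member lies 2.4 kcal/mol lower.

Taken at ωB97M-V/def2-TZVP, the reaction energy is -37.8 kcal/mol in the nitro member's case and -35.8 kcal/mol in the trifluoromethyl member's: the nitro member is lower in reaction energy by 2.0 kcal/mol.

On paper, the trifluoromethyl member's reaction forwards and the nitro member's backwards add up to an exchange, whose energy is the trifluoromethyl member's reaction energy less the nitro member's.

The step from M06-2X/def2-TZVP to ωB97M-V/def2-TZVP changes the reaction energy of the nitro member by +2.3 kcal/mol and that of the trifluoromethyl member by +1.9 kcal/mol; with its sign, the difference is +2.4 kcal/mol before and +2.0 kcal/mol after the change, 0.4 kcal/mol apart.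

In this class, where 416 pairs of 385 reactions are counted, this change of level shifts a reaction energy by 2.0 kcal/mol and the difference within a pair by 0.2 kcal/mol, median sizes; in eight pairs out of ten the difference changes by at most 0.3 kcal/mol; for the 201 pairs that can be ranked at M06-2X/def2-TZVP, the ranking at ωB97M-V/def2-TZVP is the same in 183, reversed in none and too close to call in 18; this pair is one of the pairs counted for the class.

For a pair of the class that was not counted, the difference at M06-2X/def2-TZVP serves as the estimate at ωB97M-V/def2-TZVP, to within 0.3 kcal/mol eight times out of ten; the lower member stays the lower in 183 of 201 pairs that can be ranked; single reaction energies are shifted at least twice as much, 2.0 kcal/mol against 0.2 kcal/mol in the median; the counts compare one setting with the other and give no verdict on either level.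

For this pair the rule is off by 0.4 kcal/mol, a miss outside the 0.3 kcal/mol that covers eight pairs in ten; at M06-2X/def2-TZVP as at ωB97M-V/def2-TZVP, the lower reaction energy belongs to the nitro member.

How often such an estimate holds was counted on some computed cases of the class; for further cases it may hold less often.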